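`C[C:5]1(C)[C:9](=O)[O:1][C:3]1(O)O`

Two bonds have to break here, C3-C5 and C9-O1. The starting material `C[C:5]1(C)[C:9](=O)[O:1][C:3]1(O)O` is a ring of four atoms as drawn, made up of O1, C3, C5 and C9. C3 carries two hydroxyl groups, C5 carries two methyl groups, and C9 is the carbonyl carbon of the ring ester. Cutting the two bonds on opposite sides of that ring splits the molecule into two pieces. On one side, C3-O1 rises to a double bond and gives `O=C(O)O`. On the other side, C5-C9 rises to a double bond and gives `CC(C)=C=O`. No new bond is made between atoms that were apart.

At the saddle point the reacting atoms form a ring of four atoms. The saddle point and the minima on both sides of it were optimised at B3LYP-D3(BJ)/def2-SVP in the gas phase. Every other level named below is a single point on those same geometries.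

As someone who reads such results in order to plan work, I have plain questions. How high is the climb out of the starting material? How far does the answer depend on the level that is quoted with it? What does the dispersion term do to it? To keep the bookkeeping straight, energies are given in electronic energy at B3LYP-D3(BJ)/def2-SVP in the gas phase, unless something else is named, and a barrier is counted from the minimum at the reactant end of the path.

The shifts come before the barriers themselves. As for the dispersion term, at B3LYP-D3(BJ)/def2-SVP, in electronic energy, the D3(BJ) dispersion term moves the barrier, counted from the minimum at the reactant end of the path, by 0.1 kcal/mol, which counts as about the same. The other change of level swaps both the method and the basis set at once, and going from B3LYP-D3(BJ)/def2-SVP to ωB97M-V/def2-TZVP//B3LYP-D3(BJ)/def2-SVP, in electronic energy in the gas phase, raises the barrier, counted from the minimum at the reactant end of the path, by 4.8 kcal/mol.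

Now the barriers, level by level. For the splitting of the ring the calculation finds that on the geometries optimised at B3LYP-D3(BJ)/def2-SVP, the saddle point's and those of the minima on both sides, the barrier in electronic energy above the minimum at the reactant end of the path in the gas phase comes to 43.1 kcal/mol at B3LYP-D3(BJ)/def2-SVP, 43.2 kcal/mol at B3LYP/def2-SVP and 47.9 kcal/mol at ωB97M-V/def2-TZVP.

What about the balance between the two ends of the path? The level of the geometries puts it at a reaction energy of 3.5 kcal/mol in electronic energy between the minima at the two ends of the path at B3LYP-D3(BJ)/def2-SVP in the gas phase. Leaving the dispersion term out yields a reaction energy of 0.6 kcal/mol in electronic energy between the minima at the two ends of the path at B3LYP/def2-SVP//B3LYP-D3(BJ)/def2-SVP in the gas phase. The third level in the series comes out with a reaction energy of 7.9 kcal/mol in electronic energy between the minima at the two ends of the path at ωB97M-V/def2-TZVP//B3LYP-D3(BJ)/def2-SVP in the gas phase.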